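In `FC[C:7]#[CH:5].Cl[B:9](Cl)[Cl:3]>>FC/[C:7](=[CH:5]/[Cl:3])[B:9](Cl)Cl`, the alkyne carbon C7 carries a fluoromethyl group, its partner C5 carries the terminal hydrogen, and the boron atom B9 carries three chlorines, among them Cl3. The step drawn here, read from left to right, is a haloboration of an alkyne, boron and the halogen adding to one side over four centres. The alkyne, `[CH:5]#[C:7]CF`, is terminal, and its fluorine stands on the methylene carbon bonded to C7. Boron trichloride, `Cl[B:9](Cl)[Cl:3]`, supplies both the boron and the chlorine that add to the alkyne. Two bonds form: C7-B9 joins the internal alkyne carbon to boron, and C5-Cl3 joins the terminal carbon to chlorine. Cl3 passes from boron to carbon, and B9-Cl3 breaks. The triple bond C7-C5 is drawn as a double bond in the product, `FC/[C:7](=[CH:5]/[Cl:3])[B:9](Cl)Cl`. There, C7 bears the fluoromethyl group and the dichloroboryl group, and C5 bears Cl3 and the hydrogen. Each barrier stands above the separated molecules; the geometries are those optimised in the gas phase, and a solvent model enters by single-point energies on them; barriers are told in electronic energy, at B3LYP-D3(BJ)/def2-SVP. For this step the calculation gives a barrier of 12.6 kcal/mol in the gas phase and of 10.2 kcal/mol in a conductor-like polarizable continuum model of acetonitrile: the change of medium shifts the barrier by -2.4 kcal/mol. Taking the 56 counted steps of the class together, the same change of medium shifts the barrier by -3.3 kcal/mol in the median, and by -5.6 kcal/mol to -1.0 kcal/mol in eight of ten; this step is one of the counted; it lies within that span. For a further step that belongs to this class, the barrier in the gas phase less 3.3 kcal/mol serves as the estimate of the one in the conductor-like model of acetonitrile; the margin that goes with the estimate is 2.3 kcal/mol, the farthest that the span runs from its median; such a margin leaves the continuum model's own error aside; at 2.3 kcal/mol the margin is over half of the median's 3.3 kcal/mol: the rule says which way the barrier shifts rather than how far. With this step's own numbers the rule reads 12.6 kcal/mol less 3.3 kcal/mol, or 9.3 kcal/mol; the calculation in the conductor-like model of acetonitrile gives 10.2 kcal/mol, so that 0.9 kcal/mol lies between the two, inside the margin; the barrier in the gas phase, left as it is, lies 2.4 kcal/mol from the value computed in the conductor-like model of acetonitrile.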